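`CO[C:8]([O:2][CH2:6][C:3](c1ccccc1)=[CH2:1])=[S:5]>>CO[C:8](=[O:2])[S:5][CH2:1][C:3](c1ccccc1)=[CH2:6]`

`CO[C:8]([O:2][CH2:6][C:3](OC(C)(C)C)=[CH2:1])=[S:5]>>CO[C:8](=[O:2])[S:5][CH2:1][C:3](OC(C)(C)C)=[CH2:6]`

As drawn, from left to right, either reaction is a [3,3] rearrangement of an O-allylic thiono compound to the S-allylic thiolo compound, drawn as one step.

Same in both: the reacting skeleton, a chain of six atoms running S5, C8, O2, C6, C3, C1. C8 has a double bond to S5, a single bond to O2 and a methoxy group that stays put. O2 sits on the methylene carbon C6, C6 is bonded to C3, and C3 is double-bonded to the terminal methylene C1. The two ends of the chain, S5 and C1, are the atoms that join. In both reactions S5-C1 forms and O2-C6 breaks, in the same step. As drawn, C8-O2 rises to a double bond, S5-C8 drops to a single bond, C6-C3 rises to a double bond and C3-C1 drops to a single bond.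

The one change is the group on C3: the phenyl member has a phenyl ring bonded there through a ring carbon, and the tert-butoxy member has a tert-butoxy group bonded there through its oxygen. C3 is the middle carbon of the allyl unit. No bond to it forms or breaks, and it stands next to C1, which takes on S5, and next to C6, which parts from O2. Each product has S5 on C1, C8 double-bonded to O2, and C3, still bearing its group, double-bonded to C6, now the terminal methylene.

The numbers compared are electronic energies in the gas phase; gaps of 1.0 kcal/mol or less are left uncalled; the two barriers have one kind of zero: the reactant at its lowest located minimum; one set of geometries, from B3LYP-D3(BJ)/def2-SVP, serves both levels.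

At M06-2X/def2-TZVP one finds a barrier of 33.1 kcal/mol for the phenyl member and of 34.4 kcal/mol for the tert-butoxy member: the phenyl member has the lower one, by 1.3 kcal/mol.

The barriers at ωB97M-V/def2-TZVP are 31.4 kcal/mol for the phenyl member and 33.4 kcal/mol for the tert-butoxy member: the two lie 2.0 kcal/mol apart, and the phenyl member has the lower barrier.

Between M06-2X/def2-TZVP and ωB97M-V/def2-TZVP the two barriers move by -1.7 kcal/mol (the phenyl member) and -1.0 kcal/mol (the tert-butoxy member); with its sign, as the tert-butoxy member's barrier less the phenyl member's, the gap reads +1.3 kcal/mol and then +2.0 kcal/mol: a move of 0.7 kcal/mol.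

With 143 pairs of 121 reactions of this class counted, by size, the median move is 1.2 kcal/mol for a barrier and 0.2 kcal/mol for a gap, and eight gaps of ten move by 0.4 kcal/mol or less; among the 80 pairs with a called gap at M06-2X/def2-TZVP the order is the same at ωB97M-V/def2-TZVP for 73, the other way round for none and too close to call for 7; this pair is among those counted.

Where a further pair of the class comes in, carry the gap over from M06-2X/def2-TZVP to ωB97M-V/def2-TZVP unchanged and allow 0.4 kcal/mol, which covers eight cases of ten; a barrier by itself moves by 1.2 kcal/mol in the median, at least twice as far as a gap (0.2 kcal/mol); what is counted is how the change of level carries through a pair, not the error of either level.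

The gap of this pair moves by 0.7 kcal/mol, which lies beyond the 0.4 kcal/mol of eight in ten; the pair's order holds: the phenyl member has the lower barrier at M06-2X/def2-TZVP and at ωB97M-V/def2-TZVP.

How often such an estimate holds was counted on some computed cases of the class; for further cases it may hold less often.

Each member's transition state is a chair; the boat paths are not compared here.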